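`C[CH:8]=[O:7].N=[C:5]=[O:9]`

Student: How high is the barrier for closing this ring, and how much does the number move when the level of theory changes?

Tutor: Start with the ring in which the bonds change. At the saddle point four atoms make it up: C8 and O7 of the aldehyde `C[CH:8]=[O:7]`, and C5 and O9 of its partner `N=[C:5]=[O:9]`. Read the whole step as `C[CH:8]=[O:7].N=[C:5]=[O:9]>>C[CH:8]1[O:9][C:5](=N)[O:7]1`. Two bonds are new. C8-O9 forms, joining the aldehyde carbon to the oxygen of the other molecule. O7-C5 forms, joining the aldehyde oxygen to the carbon that stands between nitrogen and oxygen. In the drawn structures C8-O7 drops to a single bond, and C5-O9 drops to a single bond as well. The double bond from C5 to nitrogen is drawn unchanged, and the methyl group stays on C8. The product is `CC1OC(=N)O1`.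

The saddle point and the minima on both sides were optimised at B3LYP-D3(BJ)/def2-SVP; each other level is a single point on those geometries. A convention comes next: energies are given in electronic energy at B3LYP-D3(BJ)/def2-SVP in the gas phase, unless something else is named, and a barrier is counted from the separated molecules.

What does the climb cost at the geometry's own level? The calculation gives a barrier of 40.2 kcal/mol in electronic energy above the separated molecules at B3LYP-D3(BJ)/def2-SVP in the gas phase. What does the next level say of the same step? There the calculation gives a barrier of 41.9 kcal/mol in electronic energy above the separated molecules at M06-2X/def2-TZVP//B3LYP-D3(BJ)/def2-SVP in the gas phase. And the remaining level? It gives a barrier of 40.8 kcal/mol in electronic energy above the separated molecules at ωB97M-V/def2-TZVP//B3LYP-D3(BJ)/def2-SVP in the gas phase.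

Now your second question, how much the number moves against the geometry's own level. According to the calculation, in electronic energy in the gas phase, the change from B3LYP-D3(BJ)/def2-SVP to M06-2X/def2-TZVP//B3LYP-D3(BJ)/def2-SVP raises the barrier, counted from the separated molecules, by 1.7 kcal/mol. For the other level, in electronic energy in the gas phase, the change from B3LYP-D3(BJ)/def2-SVP to ωB97M-V/def2-TZVP//B3LYP-D3(BJ)/def2-SVP moves the barrier, counted from the separated molecules, by 0.5 kcal/mol, which counts as about the same.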